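At the reactant end of the path, before any bond has started to change, stands the left side of the reaction `FC(F)/[CH:3]=[CH:4]\[CH2:7][SiH3:9]>>FC(F)[C@H:3]([CH:4]=[CH2:7])[SiH3:9]`. The step drawn here, read from left to right, is a 1,3-silyl shift of an allylsilane. The reactant is built on a chain of three carbons, C3, C4 and C7, with a double bond between C3 and C4. C3 carries one hydrogen and a difluoromethyl group, whose own carbon bears one hydrogen and two fluorines. C4 carries one hydrogen and stands in the middle of the chain. C7 is a methylene carbon and holds the silyl group through Si9, a silicon atom with three hydrogens. The double bond is drawn cis: the difluoromethyl group on C3 and the methylene carbon C7 on C4 lie on the same side of it. Silicon and the difluoromethyl group therefore start at opposite ends of the chain. Four bonds change on the way to the product. Si9-C3 forms and Si9-C7 breaks. C7-C4 rises to a double bond, and C4-C3 drops to a single bond. The silyl group thereby moves from one end of the three-carbon chain to the other, with C4 staying in the middle. The product is `[CH2:7]=[CH:4][C@H:3]([SiH3:9])C(F)F`. In it, C7 is a terminal methylene carbon doubly bonded to C4, and these two carbons make up a vinyl group. C3 is now a saturated carbon bearing four different groups: one hydrogen, the difluoromethyl group, the silyl group and the vinyl group. It is a stereocentre, drawn in one configuration, and the reactant has no stereocentre. Si9 again stands on a carbon next to a double bond, so the product is an allylsilane too. Of the four reacting atoms, C3 is the one that carries a carbon substituent beyond the chain, and that substituent is the difluoromethyl group. At C4 and C7 the chain bears hydrogens alone, and Si9 keeps its three hydrogens throughout. How far a bond has come means the share that it has made of its change in Wiberg bond order between the path's two ends; energies are electronic, at B3LYP-D3(BJ)/def2-SVP, in the gas phase, counted from the minimum at the reactant end of the path. 49.4 kcal/mol is the barrier, +1.0 kcal/mol the reaction energy. The saddle point has Si9-C3 at 2.36 Å (bond order 0.24) and Si9-C7 at 2.37 Å (bond order 0.25). On the mean the two forming and breaking bonds have come 50% of their way at the saddle point; the 45 steps of its class computed alike show a median of 52%, eight of ten between 50% and 54%: this step lies at the lower edge of that span, within a point of its end. Up to a reaction energy of +4.2 kcal/mol, their median, these steps make up the less uphill half, with saddle points at a median of 51%; the other half at 53%: in this class the bonds have come less far at the saddle points of the less uphill steps; this step is of the less uphill half. Three classes, computed alike and ordered by their median reaction energies, each with that median and, behind it, the median of how far the bonds have come at its saddle points: an allylboration of an aldehyde, 88 steps: -35.9 kcal/mol, 38%; a [2+2] cycloaddition of two ketenes to a cyclobutane-1,3-dione, 68 steps: -27.8 kcal/mol, 39%; this step's class, 45 steps: +4.2 kcal/mol, 52%. Of every 100 steps of this step's class 0 have the bond in Si9-C3's place further along at the saddle point, 100 the one in Si9-C7's place, and in 0 the two are level or no call can be made; in this step Si9-C7 is the further along. Eight of ten or more of the steps of this step's class keep within 2 points of its median; allow for as much on a next step of the class; less far the less uphill that next step is.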